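`CC(C)(C)[c:3]1[n:7][n:9][cH:4][n:2][n:5]1.CO[C:11]#[CH:8]`

The bonds to make are C3-C11 and C4-C8, and none is drawn as breaking, in `CC(C)(C)[c:3]1[n:7][n:9][cH:4][n:2][n:5]1.CO[C:11]#[CH:8]>>CO[C:11]1=[CH:8][C@H:4]2[N:9]=[N:7][C@:3]1(C(C)(C)C)[N:5]=[N:2]2`. The step drawn here, read from left to right, is a Diels-Alder reaction of an azine with an alkyne. The azine is a six-membered ring of four nitrogens and two carbons, running C3, N7, N9, C4, N2, N5. C3 carries a tert-butyl group and C4 a hydrogen. The alkyne is methoxyacetylene: C11 carries the methoxy group and C8 a hydrogen. The pairing as drawn puts the methoxy end, C11, on the tert-butyl carbon, C3, and the hydrogen end, C8, on C4. C11-C8 drops from a triple to a double bond. C3-N5, C3-N7, N2-C4 and N9-C4 each drop to a single bond, and N5-N2 and N7-N9 each rise to a double bond. New in the product is a bicyclic skeleton: C3 and C4 are bridgeheads linked by three two-atom bridges, C11-C8, N7-N9 and N5-N2. C3 now bears the tert-butyl group, C11, N5 and N7; C4 bears hydrogen, C8, N2 and N9. Both barriers start from the separated molecules; B3LYP-D3(BJ)/def2-SVP, gas phase, is the level of geometries, harmonic frequencies and energies alike; in this class two molecules meet at the saddle point. To the electronic barrier is added the change in zero-point energy, the energy that a molecule's vibrations keep even at absolute zero. This step has an electronic barrier of 14.7 kcal/mol; with zero-point energy it stands at 15.5 kcal/mol: a correction of +0.8 kcal/mol. Four in five corrections among 182 counted steps of this class fall between +0.8 kcal/mol and +1.5 kcal/mol; the median is +1.1 kcal/mol; the step told here lies at the lower end of that range. To estimate a further step of this class, add 1.1 kcal/mol to its electronic barrier and expect to be within 0.4 kcal/mol, as for at least four in five counted steps. Here: 14.7 kcal/mol plus 1.1 kcal/mol makes 15.8 kcal/mol, against 15.5 kcal/mol computed: 0.3 kcal/mol apart, inside the margin.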